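Which orientation of the cycloaddition of `[N-]=[N+]=Nc1c(F)c(F)c(F)c(F)c1F` to `C=COC(C)=O` has the lower barrier, and by how much?

Begin with the labelled azide, `Fc1c(F)c(F)c([N:3]=[N+:7]=[N-:8])c(F)c1F`. Its pentafluorophenyl ring sits on N3, N7 is the central nitrogen, and N8 is the terminal nitrogen, which carries no substituent. In the labelled alkene, `CC(=O)O[CH:1]=[CH2:4]`, the acetoxy group sits on C1 through its oxygen, while C4 is a bare methylene end. Each end of the azide can meet either carbon of the alkene, and this gives a fork of two paths.

The path named substituted carbon at substituted nitrogen is drawn as `Fc1c(F)c(F)c([N:3]=[N+:7]=[N-:8])c(F)c1F.CC(=O)O[CH:1]=[CH2:4]>>CC(=O)O[C@H:1]1[N:3](c2c(F)c(F)c(F)c(F)c2F)[N:7]=[N:8][CH2:4]1`. Here N3-C1 forms and N8-C4 forms, and the product is `CC(=O)O[C@@H]1CN=NN1c1c(F)c(F)c(F)c(F)c1F`. The path named substituted carbon at terminal nitrogen is drawn as `Fc1c(F)c(F)c([N:3]=[N+:7]=[N-:8])c(F)c1F.CC(=O)O[CH:1]=[CH2:4]>>CC(=O)O[C@@H:1]1[N:8]=[N:7][N:3](c2c(F)c(F)c(F)c(F)c2F)[CH2:4]1`. Here N3-C4 forms and N8-C1 forms, and the product is `CC(=O)O[C@H:1]1[CH2:4][N:3](c2c(F)c(F)c(F)c(F)c2F)[N:7]=[N:8]1`. Both products hold a ring of five atoms: three nitrogens in a row and two carbons. On either path C1-C4 drops to a single bond and N3-N7 drops to a single bond. The aryl-bearing N3 ends up bonded to the acetoxy-bearing carbon on the one path and to the methylene carbon on the other.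

The forecaster reasoned that the perfluorinated ring would draw electron density out of the azide and lower its empty orbital. It reasoned that the acetoxy oxygen would push electron density into the double bond and raise the filled orbital of the alkene. The forecaster expected these two orbitals to make up the main interaction. It argued that the filled orbital would have its largest lobe on C4. It argued that the empty orbital would have its largest lobe on N8. The forecaster inferred that matching the two large lobes would put N8 onto C4 and N3 onto C1. It judged that the acetoxy group would be a moderate donor and that the electron-poor ring would sharpen the orbital matching. The forecaster expected that the path of substituted carbon at substituted nitrogen would have the lower barrier. It also guessed a definite size for the gap between the two paths.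

The level is ωB97M-V/def2-TZVP//B3LYP-D3(BJ)/def2-SVP in the gas phase, the energies are given in electronic energy and a barrier is counted from the separated molecules, unless something else is named. On the ranking of the two paths, the blind forecast that the substituted carbon at substituted nitrogen path would have the lower barrier holds: the barrier in electronic energy above the separated molecules at ωB97M-V/def2-TZVP//B3LYP-D3(BJ)/def2-SVP in the gas phase on the substituted carbon at terminal nitrogen path, 18.7 kcal/mol, is higher than that on the substituted carbon at substituted nitrogen path, 15.0 kcal/mol. The blind forecast of 2.5 kcal/mol for the gap by which the substituted carbon at substituted nitrogen path would lie below the other, both barriers taken in electronic energy above the separated molecules at ωB97M-V/def2-TZVP//B3LYP-D3(BJ)/def2-SVP in the gas phase, came out 1.2 kcal/mol too small, which counts as a hit. Side by side, the barrier in electronic energy above the separated molecules at ωB97M-V/def2-TZVP//B3LYP-D3(BJ)/def2-SVP in the gas phase of the substituted carbon at terminal nitrogen path lies 3.7 kcal/mol above that of the substituted carbon at substituted nitrogen path, and the substituted carbon at substituted nitrogen path is favoured over the substituted carbon at terminal nitrogen path, of the paths computed.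

The next question concerns the two transition states. To follow the forming bonds, note that bond orders are Wiberg bond orders in the IAO basis, at B3LYP-D3(BJ)/def2-SVP. Here N3-C1 has covered 29% of the way to its product bond order at the transition state of the substituted carbon at substituted nitrogen path, while N8-C4 has covered 40% of the way to its product bond order. On average the two forming bonds stand at 35% of their change in bond order. On the rival path, N3-C4 has covered 36% of the way to its product bond order at the transition state of the substituted carbon at terminal nitrogen path, while N8-C1 has covered 36% of the way to its product bond order. On average the two forming bonds stand at 36% of their change in bond order.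

Now the two paths can be set against each other, one question at a time. For the mean progress, the mean share of their change in bond order that the two forming bonds have made at the transition state of the substituted carbon at substituted nitrogen path, 35%, and that at the transition state of the substituted carbon at terminal nitrogen path, 36%, are about the same. The balance between the two forming bonds is a separate matter: the synchronicity at the transition state of the substituted carbon at substituted nitrogen path, 0.83, is smaller than that at the transition state of the substituted carbon at terminal nitrogen path, 0.99. As for the position along the path, the transition state is early in both paths.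

The two products come next, each at the end of its own path: the reaction energy in electronic energy between the separate, relaxed molecules of the two sides at ωB97M-V/def2-TZVP//B3LYP-D3(BJ)/def2-SVP in the gas phase on the substituted carbon at terminal nitrogen path, -30.3 kcal/mol, is higher than that on the substituted carbon at substituted nitrogen path, -36.3 kcal/mol. Finally, a second pair of barriers stands beside the first: the barrier in electronic energy above the separated molecules at B3LYP-D3(BJ)/def2-SVP in the gas phase on the substituted carbon at substituted nitrogen path, 8.6 kcal/mol, is lower than that on the substituted carbon at terminal nitrogen path, 12.7 kcal/mol.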